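In `CCC(=O)[C@@H:2]1[CH2:3][C:6](c2ccccc2)=[N:1]1>>CCC(=O)/[CH:2]=[N:1]/[C:6](c1ccccc1)=[CH2:3]`, one bond has to break, C3-C2, and no pair of atoms that stand apart in the reactant has to join. The bonds that are made are made on links already present: C3-C6 rises to a double bond and N1-C2 rises to a double bond, while C6-N1 drops to a single bond. The reactant carries its four-membered ring of N1, C2, C3 and C6, with the propanoyl group on C2 and the phenyl group on C6. Both groups stay on those carbons in the open chain of the product, where C3 is a methylene end. The step drawn here, read from left to right, is a four-electron ring opening of a 1-azetine.

The saddle point of this opening and the minima on both sides were optimised at B3LYP-D3(BJ)/def2-SVP, and the transition state has the propanoyl carbonyl group s-trans to the forming N1-C2 double bond. Every other level in this discussion is a single point on those geometries, and no structure is reoptimised. Two questions are open. How high does the saddle point at which C3-C2 breaks stand above the reactant at each level? And what does the energy of the open chain come to, set against the ring, at the same levels?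

Energies are given in electronic energy at B3LYP-D3(BJ)/def2-SVP in the gas phase, unless something else is named, and a barrier is counted from the reactant at its lowest located minimum. Taking the single points in turn, set against B3LYP-D3(BJ)/def2-SVP, M06-2X/6-31G(d)//B3LYP-D3(BJ)/def2-SVP raises the barrier, counted from the reactant at its lowest located minimum, by 4.5 kcal/mol, both in electronic energy in the gas phase. For the second single point, set against B3LYP-D3(BJ)/def2-SVP, PBE0-D3(BJ)/def2-TZVP//B3LYP-D3(BJ)/def2-SVP raises the barrier, counted from the reactant at its lowest located minimum, by 2.3 kcal/mol, both in electronic energy in the gas phase. For the third, set against B3LYP-D3(BJ)/def2-SVP, ωB97X-D/def2-TZVP//B3LYP-D3(BJ)/def2-SVP raises the barrier, counted from the reactant at its lowest located minimum, by 4.7 kcal/mol, both in electronic energy in the gas phase. For the saddle point itself, with the saddle point and the minima on both sides kept as optimised at B3LYP-D3(BJ)/def2-SVP, the barrier in electronic energy above the reactant at its lowest located minimum in the gas phase comes to 32.1 kcal/mol at B3LYP-D3(BJ)/def2-SVP, 36.6 kcal/mol at M06-2X/6-31G(d), 34.4 kcal/mol at PBE0-D3(BJ)/def2-TZVP and 36.8 kcal/mol at ωB97X-D/def2-TZVP.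

Now the two ends of the step, ring against open chain. The passage from the one to the other has a reaction energy in electronic energy between the separate, relaxed molecules of the two sides at B3LYP-D3(BJ)/def2-SVP in the gas phase that comes to -3.5 kcal/mol. The same pair of minima, taken to the first single point, has a reaction energy in electronic energy between the separate, relaxed molecules of the two sides at M06-2X/6-31G(d)//B3LYP-D3(BJ)/def2-SVP in the gas phase that comes to 0.7 kcal/mol. The second single point yields a reaction energy in electronic energy between the separate, relaxed molecules of the two sides at PBE0-D3(BJ)/def2-TZVP//B3LYP-D3(BJ)/def2-SVP in the gas phase that comes to 1.6 kcal/mol. The third yields a reaction energy in electronic energy between the separate, relaxed molecules of the two sides at ωB97X-D/def2-TZVP//B3LYP-D3(BJ)/def2-SVP in the gas phase that comes to 1.5 kcal/mol.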